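The reactant `C=[CH:8][CH:2](C)[NH:1][C:4](=O)[OH:7]` is a carbamic acid. Its nitrogen N1 carries the carboxyl carbon C4 on one side and the carbon C2 on the other. C2 bears a methyl group and a vinyl group, and the inner carbon of that vinyl group is C8. The acid hydrogen H7 sits on O7, which is bonded to C4. Counting round from H7 through O7, C4, N1 and C2 to C8 gives six atoms, so a ring of six reacting atoms can close when H7 reaches C8. The products are the imine `[H]/[N:1]=[CH:2]\C`, carbon dioxide `O=[C:4]=[O:7]` and ethene `C=[CH2:8]`. To get there, C8-H7 forms, O7-H7 breaks, N1-C4 breaks and C2-C8 breaks. In the drawn structures C2-N1 rises to a double bond and C4-O7 rises to a double bond. The labelled reaction is `C=[CH:8][CH:2](C)[NH:1][C:4](=O)[OH:7]>>[H]/[N:1]=[CH:2]\C.O=[C:4]=[O:7].C=[CH2:8]`.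

From the structures alone, the forecaster reasoned that the sequence would be driven from the acid end. It thought the bond between oxygen and the acid hydrogen would be the part that loosens most easily. The forecaster argued that N1-C4 would give way only once nitrogen had taken up double-bond character from C2, so that this bond would change after O7-H7. The forecaster pictured a single saddle point at which the hydrogen would be largely transferred while the bonds between heavy atoms would still be partly intact, and it expected the path therefore to run in two stages. The transition state was expected to be central, since the forecaster thought the hydrogen transfer would be advanced and the cleavages only partly developed. On the barrier, the forecaster reasoned that the release of carbon dioxide and ethene and the making of the imine would bring the height down relative to a plain fragmentation of this ring type.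

Two conventions come before the numbers. For the energies, the level is B3LYP-D3(BJ)/def2-SVP in the gas phase and the energies are given in electronic energy, unless something else is named; a barrier is counted from the minimum at the reactant end of the path. For the bonds, by bond order is meant the Wiberg bond order in the IAO basis, by charge the IAO charge.

The path is followed from the reactant end. The thing to look at near the start of the stretch is where H7 stands between O7 and C8, and what the four changing bonds look like there: at 1% of the stretch of the path in which the bonds change the electronic energy at B3LYP-D3(BJ)/def2-SVP in the gas phase is 17.4 kcal/mol above the minimum at the reactant end of the path, with C8-H7 at 1.78 Å (bond order 0.07), O7-H7 at 0.98 Å (0.77), N1-C4 at 1.39 Å (1.11), C2-C8 at 1.71 Å (0.90).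

The next question is where the top of the path lies. The calculation gives that the transition state lies at 27% of the stretch of the path in which the bonds change. On the position of the transition state: the blind forecast that the transition state would be central holds: judged by how far the bond changes have come, the transition state is central. The climb to this point comes out in the calculation as a barrier of 55.2 kcal/mol in electronic energy above the minimum at the reactant end of the path at B3LYP-D3(BJ)/def2-SVP in the gas phase. A second level on the same geometries gives a barrier of 61.4 kcal/mol in electronic energy above the minimum at the reactant end of the path at ωB97M-V/def2-TZVP//B3LYP-D3(BJ)/def2-SVP in the gas phase. On the height: the blind forecast of 35.0 kcal/mol for the barrier in electronic energy above the minimum at the reactant end of the path at B3LYP-D3(BJ)/def2-SVP in the gas phase came out 20.2 kcal/mol too low.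

Beyond the top, the bond to watch is the one between nitrogen and the carboxyl carbon, set beside the two bonds to H7 and the carbon-carbon bond. According to the calculation, at 50% of the stretch of the path in which the bonds change the electronic energy at B3LYP-D3(BJ)/def2-SVP in the gas phase is 42.0 kcal/mol above the minimum at the reactant end of the path, with C8-H7 at 1.09 Å (bond order 0.85), O7-H7 at 1.74 Å (0.08), N1-C4 at 1.61 Å (0.65), C2-C8 at 2.38 Å (0.09).

What remains is the sequence of the bond changes. For the two bonds to the hydrogen, the calculation finds that along the path O7-H7 and C8-H7 change together. The bond N1-C4 has its own mark on the path: N1-C4 is half changed at 60% of the stretch of the path in which the bonds change. On the sequence: the blind forecast that O7-H7 would change before N1-C4 along the path holds: along the path N1-C4 lags behind O7-H7. On the shape of the path: the forecast that the path would run in two stages does not hold: the path has a single stage.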